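Before I trust a barrier from a calculation, I want to know what kind of number it is, so I begin with the molecules. The reaction as drawn is `O=[C:8]=[C:7](C(F)F)C(F)F.FC(F)(F)[C:9]#[CH:5]>>O=[C:8]1[C:7](C(F)F)(C(F)F)[C:9](C(F)(F)F)=[CH:5]1`. On the ketene, C7 carries two difluoromethyl groups, and C8 carries its oxygen. On the alkyne, C9 carries a trifluoromethyl group, and C5 carries a hydrogen. Across the arrow, C7-C9 forms and C8-C5 forms. C7-C8 drops to a single bond, and C5-C9 is a triple bond on the left and a double bond on the right. The product ring has four carbons.

The step drawn here, read from left to right, is a [2+2] cycloaddition of a ketene with an alkyne to a cyclobutenone.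

Two things are open for anyone planning this reaction. How high is the pass between the two molecules and the ring? And how much does that figure depend on what gets counted and on the method used to count it?

For the starting figure, what follows is electronic energy at ωB97M-V/def2-TZVP on geometries from B3LYP-D3(BJ)/def2-SVP in the gas phase, with each barrier counted from the separated molecules, wherever nothing else is named. On that footing, the step has a barrier that comes to 35.2 kcal/mol above the separated molecules, in electronic energy at ωB97M-V/def2-TZVP//B3LYP-D3(BJ)/def2-SVP in the gas phase.

Now the kinds of energy, one at a time. Zero-point energy is the vibrational energy that a molecule keeps even at absolute zero. With that term in, the step has a barrier that comes to 35.5 kcal/mol above the separated molecules, in electronic energy with zero-point energy at ωB97M-V/def2-TZVP//B3LYP-D3(BJ)/def2-SVP in the gas phase. Enthalpy comes next, with a barrier that comes to 35.0 kcal/mol above the separated molecules, in enthalpy at ωB97M-V/def2-TZVP//B3LYP-D3(BJ)/def2-SVP in the gas phase. Free energy brings a barrier that comes to 48.4 kcal/mol above the separated molecules, in free energy (harmonic, 1 atm) at ωB97M-V/def2-TZVP//B3LYP-D3(BJ)/def2-SVP in the gas phase. Put as a shift on the geometry's own method, at B3LYP-D3(BJ)/def2-SVP in the gas phase, free energy (harmonic, 1 atm) in place of electronic energy raises the barrier, counted from the separated molecules, by 13.2 kcal/mol. With the low modes handled differently, the step has a barrier that comes to 49.1 kcal/mol above the separated molecules, in free energy (low modes after Grimme, 1 atm) at ωB97M-V/def2-TZVP//B3LYP-D3(BJ)/def2-SVP in the gas phase. The other standard state brings a barrier that comes to 46.5 kcal/mol above the separated molecules, in free energy (harmonic, 1 M) at ωB97M-V/def2-TZVP//B3LYP-D3(BJ)/def2-SVP in the gas phase. The low-mode treatment at that standard state brings a barrier that comes to 47.3 kcal/mol above the separated molecules, in free energy (low modes after Grimme, 1 M) at ωB97M-V/def2-TZVP//B3LYP-D3(BJ)/def2-SVP in the gas phase.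

What about the method itself, with the atoms left exactly where they are? One set of structures, the saddle point and the minima on both sides as optimised at B3LYP-D3(BJ)/def2-SVP, gives a barrier in electronic energy above the separated molecules in the gas phase of 26.2 kcal/mol at B3LYP-D3(BJ)/def2-SVP, 33.4 kcal/mol at ωB97X-D/6-311+G(d,p), 30.5 kcal/mol at ωB97X-D/def2-SVP, 35.2 kcal/mol at ωB97X-D/def2-TZVP and 35.2 kcal/mol at ωB97M-V/def2-TZVP.

Each of those can also be set against the method that built the structures. In the first case, with B3LYP-D3(BJ)/def2-SVP as the reference, ωB97X-D/def2-SVP//B3LYP-D3(BJ)/def2-SVP gives a barrier, counted from the separated molecules, that is 4.3 kcal/mol higher, in electronic energy in the gas phase. In the second, with B3LYP-D3(BJ)/def2-SVP as the reference, ωB97X-D/6-311+G(d,p)//B3LYP-D3(BJ)/def2-SVP gives a barrier, counted from the separated molecules, that is 7.2 kcal/mol higher, in electronic energy in the gas phase. In the third, with B3LYP-D3(BJ)/def2-SVP as the reference, ωB97X-D/def2-TZVP//B3LYP-D3(BJ)/def2-SVP gives a barrier, counted from the separated molecules, that is 9.0 kcal/mol higher, in electronic energy in the gas phase.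

That leaves the far side of the pass, where the ring sits.

The step ends with a reaction energy of -40.7 kcal/mol between the minima at the two ends of the path, in electronic energy at B3LYP-D3(BJ)/def2-SVP in the gas phase.

The path also shows a reaction energy of -39.2 kcal/mol between the minima at the two ends of the path, in electronic energy at ωB97M-V/def2-TZVP//B3LYP-D3(BJ)/def2-SVP in the gas phase.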